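Look at `[CH2:9]=[N+:2]=[N-:3].c1ccc([C:1]#[CH:7])nc1>>c1ccc([C:1]2=[CH:7][N:3]=[N:2][CH2:9]2)nc1` and name the bonds you have to make: C9-C1 and N3-C7. The step drawn here, read from left to right, is a 1,3-dipolar cycloaddition of a diazo compound to an alkyne. What are the two molecules on the left? One is diazomethane, a chain of C9, N2 and N3, with a methylene end at C9, a formal positive charge on the central N2 and a formal negative charge on the terminal N3. The other is an ethynylpyridine: its alkyne carbon C1 stands on the ring carbon next to the ring nitrogen, and C7 is the terminal alkyne carbon, with one hydrogen. And on the right? You find one molecule, an uncharged five-membered ring of C1, C7, N3, N2 and C9, with its two nitrogens adjacent and the pyridine ring as its substituent. Which bonds are gone? As drawn, no link between two atoms is lost outright. C9-N2 drops to a single bond. C1-C7, a triple bond on the left, is a double bond on the right. What sits at the ends of the new bonds? C9-C1 joins the carbon with two hydrogens to the carbon that bears the pyridine ring. N3-C7 joins the terminal nitrogen to the carbon that bears the hydrogen. Each reaction energy is the difference between the separate, relaxed molecules of the two sides: what the product side has, less what the reactant side has; a single level serves throughout, B3LYP-D3(BJ)/def2-SVP in the gas phase, for geometries and harmonic frequencies too; throughout this class two molecules become one; each species counts as an ideal gas at 1 atm, 298.15 K. For this step the calculation gives a reaction energy of -58.8 kcal/mol in electronic energy and of -41.2 kcal/mol in free energy: its correction is +17.6 kcal/mol. Two molecules end as one, so free motion has turned into vibration: the entropy term alone comes to +13.8 kcal/mol; beside the entropy term stands +3.8 kcal/mol of zero-point energy and thermal enthalpy. For the 22,021 computed steps of whatever class in which two molecules become one, the largest with 28 non-hydrogen atoms, the corrections centre on a median of +18.1 kcal/mol, with four in five between +16.1 kcal/mol and +19.7 kcal/mol; where no class is known, add 18.1 kcal/mol to the electronic reaction energy and keep a margin of 2.0 kcal/mol. The margin is too narrow for some kinds of joining, though, whose correction is only about 15 kcal/mol. Within the class, over 479 counted steps, the correction has its median at +17.6 kcal/mol; +15.8 kcal/mol to +19.3 kcal/mol holds four of five; this step's own correction lies inside that range. On a further step of the class the estimate of the reaction energy in free energy is its electronic reaction energy plus 17.6 kcal/mol, give or take 1.8 kcal/mol (how far that range reaches from its median); the two margins come from how far the corrections scatter; the error of the level itself is in neither. Worked on this step, the rule by the count of molecules gives -40.7 kcal/mol; computed: -41.2 kcal/mol; 0.5 kcal/mol apart, inside the count's margin of 2.0 kcal/mol. The class's rule on this step: -58.8 kcal/mol plus 17.6 kcal/mol gives -41.2 kcal/mol, which is the computed value to the tenth; on this step the class's rule is the closer of the two.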